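What happens to the barrier of a five-membered ring closure when a single group, sitting on an atom that gains a bond, is exchanged? The nitro member is drawn as `c1ccc([N+:9](=[CH2:5])[O-:1])cc1.O=[N+]([O-])[CH:3]=[CH2:4]>>O=[N+]([O-])[C@@H:3]1[O:1][N:9](c2ccccc2)[CH2:5][CH2:4]1`, and the methyl member as `c1ccc([N+:9](=[CH2:5])[O-:1])cc1.C[CH:3]=[CH2:4]>>C[C@H:3]1[O:1][N:9](c2ccccc2)[CH2:5][CH2:4]1`. The dipole is the same in each, `c1ccc([N+:9](=[CH2:5])[O-:1])cc1`: its ends are the oxygen O1 and the methylene carbon C5, joined through N9, which also carries a phenyl ring. The alkenes are `O=[N+]([O-])[CH:3]=[CH2:4]` and `C[CH:3]=[CH2:4]`. They differ in the group on C3, a nitro group in one and a methyl group in the other, and C4 is a methylene end in both. Two bonds form, C5-C4 and O1-C3. C5-N9 drops to a single bond, and C4-C3 drops to a single bond. The varied group thus stands directly on C3, a reacting atom, and next to C4, another reacting atom.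

How far does the barrier move with this exchange? Which forming bond differs between the members at the transition state, the one on C3 or the one on C4? Do the charges on the reacting atoms and the reaction energy differ as well?

The setting, unless another is named: electronic energy, ωB97M-V/def2-TZVP//B3LYP-D3(BJ)/def2-SVP, the gas phase, with a barrier measured from the separated molecules. Going from the methyl member to the nitro member lowers the barrier in electronic energy above the separated molecules at ωB97M-V/def2-TZVP//B3LYP-D3(BJ)/def2-SVP in the gas phase by 4.9 kcal/mol, from 8.2 kcal/mol to 3.3 kcal/mol.

Each transition state is exo, with five reacting atoms in its ring. The charges are IAO charges and the bond orders are of Wiberg's kind, in the IAO basis, at B3LYP-D3(BJ)/def2-SVP. On the path as a whole, the transition state is early in both members. Attention goes now to O1-C3, the new bond at the carbon that carries the varied group. O1-C3 at the transition state of the nitro member, 2.28 Å, is longer than that bond at the transition state of the methyl member, 2.24 Å. The new bond at the methylene end is C5-C4. C5-C4 at the transition state of the methyl member, 2.20 Å, is longer than that bond at the transition state of the nitro member, 2.10 Å. Within the nitro member, at the transition state of the nitro member, O1-C3 is less advanced than C5-C4.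

The members can also be set side by side in their charges, atom by atom. The charge on O1 at the transition state of the methyl member, -0.47 e, is more negative than that at the transition state of the nitro member, -0.42 e, and the charge on C4 at the transition state of the nitro member, -0.28 e, is more positive than that at the transition state of the methyl member, -0.32 e. The remaining reacting atoms are C5 and C3. The two members are about the same in the charge on C5 and the charge on C3, all at the transition state.

The step ends in the ring products `O=[N+]([O-])[C@H]1CCN(c2ccccc2)O1` and `C[C@@H]1CCN(c2ccccc2)O1`. For these two, the reaction energy in electronic energy between the separate, relaxed molecules of the two sides at ωB97M-V/def2-TZVP//B3LYP-D3(BJ)/def2-SVP in the gas phase for the methyl member, -41.0 kcal/mol, and that for the nitro member, -41.9 kcal/mol, are about the same. The calculation also has, for the same pair, that the barrier in electronic energy above the separated molecules at B3LYP-D3(BJ)/def2-SVP in the gas phase for the nitro member, -3.4 kcal/mol, is lower than that for the methyl member, 2.7 kcal/mol.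

Does the C5-C4 distance at the transition state go along with the barrier here?

In this pair the lower barrier in electronic energy above the separated molecules at ωB97M-V/def2-TZVP//B3LYP-D3(BJ)/def2-SVP in the gas phase goes with the shorter C5-C4 distance at the transition state.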